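The forecaster saw the structures, the bonds that change, the level, the medium and the question asked. It saw no number of the calculation: no barrier, no length and no bond order.

The step as drawn is `Cc1cc(-c2c(F)c(F)c(F)c(F)c2F)c[c:5]([N:6]=[N+:1]=[N-:4])[n:9]1>>Cc1cc(-c2c(F)c(F)c(F)c(F)c2F)c[c:5]2[n:6][n:1][n:4][n:9]12`. The step drawn here, read from left to right, is an azide-tetrazole ring closure.

What can be read off the drawing? On the left an azide group stands on C5 of a pyridine ring. N6 is bonded to C5, N1 is the middle nitrogen of the azide, and N4 is its terminal nitrogen. N9 is the ring nitrogen beside C5. A methyl group stands on the other carbon beside N9, and a pentafluorophenyl group stands on the ring carbon para to N9. The new bond N9-N4 forms in this step. The product holds a five-membered ring fused to the six-membered ring.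

How high should the barrier be? The forecaster pictured the lone pair on N9 attacking the terminal nitrogen N4. It reasoned that the barrier would rise as N9 became less electron rich. It expected the pentafluorophenyl group to draw density away from N9. The methyl group should push some density back and partly compensate. The forecaster judged that the aryl group would still nudge the barrier up.

What should the transition state look like? The forecaster expected the forming bond N9-N4 to be still long at that point. It pictured the azide bent and the new ring unfinished. The forecaster judged that this distance would place the transition state midway along the bond's change, and it called the transition state central.

Now the energies. Unless the sentence names something else, read every energy as electronic energy at ωB97M-V/def2-TZVP on geometries from B3LYP-D3(BJ)/def2-SVP in the gas phase and every barrier as measured from the minimum at the reactant end of the path.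

How high is the climb? In the calculation, with the saddle point and the minima on both sides kept as optimised at B3LYP-D3(BJ)/def2-SVP, the barrier in electronic energy above the minimum at the reactant end of the path in the gas phase comes to 20.0 kcal/mol at B3LYP-D3(BJ)/def2-SVP, 20.0 kcal/mol at B3LYP-D3(BJ)/def2-TZVP, 20.7 kcal/mol at M06-2X/6-31G(d), 21.4 kcal/mol at ωB97X-D/def2-TZVP and 19.8 kcal/mol at ωB97M-V/def2-TZVP. The blind forecast of 21.0 kcal/mol for the barrier in electronic energy above the minimum at the reactant end of the path at ωB97M-V/def2-TZVP//B3LYP-D3(BJ)/def2-SVP in the gas phase turned out 1.2 kcal/mol too high, which counts as a hit.

Where does the path end? The step closes with a -5.4 kcal/mol reaction energy in electronic energy between the minima at the two ends of the path at ωB97M-V/def2-TZVP//B3LYP-D3(BJ)/def2-SVP in the gas phase.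

What lies between the two ends? The path runs in two stages through a single transition state, with no minimum between them.

How long is the new bond? The calculation places N9-N4 at 1.35 Å at the product end of the path. The optimised transition state shows N9-N4 at 1.99 Å at the transition state. The forecast of 2.05 Å for N9-N4 turned out 0.06 Å too long, which counts as a hit.

What happens to the charges on the two atoms being joined? The charges are IAO charges and the bond orders are of Wiberg's kind, in the IAO basis, at B3LYP-D3(BJ)/def2-SVP. The calculation starts from a charge of -0.33 e on N9 at the reactant end of the path and arrives at a charge of -0.20 e on N9 at the transition state. The partner atom goes from a charge of -0.13 e on N4 at the reactant end of the path to a charge of -0.08 e on N4 at the transition state.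

How far have the bonds come at the top of the climb? The optimised structure has an N9-N4 bond order of 0.44, a C5-N6 bond order of 1.17 and an N1-N4 bond order of 2.10. On the scale of the whole path, N9-N4 has made 36% of its change in bond order. The blind forecast that the transition state would be central does not hold: the transition state is early.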